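Question: for two computed reactions that each start from one cyclic molecule, which bonds change, and how does each barrier read from electronic energy through to free energy?

The first reaction starts from `C=[C:7]1O[N:5]=[C:8](N)[N:11]1C` and the second reaction from `O=[C:4]1[O:3][C:1](=O)C[CH2:10]1`.

The starting molecule of the first reaction is a ring of five atoms: C7, an oxygen, N5, C8 and N11, with N11 joined back to C7. C7 bears a methylene group outside the ring through a double bond. C8 bears an amino group and is drawn with a double bond to N5. N11 bears a methyl group and is joined by single bonds to C7 and to C8. Two carbons, two nitrogens and one oxygen make up this ring.

The starting molecule of the second reaction is also a ring of five atoms: C4, O3, C1, an unlabelled methylene carbon and the methylene carbon C10, which is joined back to C4. C4 and C1 are carbonyl carbons, each with a double bond to an oxygen outside the ring, and O3 bridges them. This is a cyclic anhydride, succinic anhydride, with four carbons and one oxygen in the ring and no nitrogen anywhere.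

What becomes of the ring with the two nitrogens? The whole reaction is `C=[C:7]1O[N:5]=[C:8](N)[N:11]1C>>C=[C:7]1O[N:5]1/[C:8](N)=[N:11]/C`. C7-N5 forms and N11-C7 breaks. N11-C8 rises to a double bond and C8-N5 drops to a single bond. N5 thereby becomes joined to C7 while it keeps its oxygen neighbour. C7, the oxygen and N5 now make a ring of three atoms, and C7 still carries the methylene group. C8 has left the ring. It hangs on N5 by a single bond, keeps its amino group and holds N11 by a double bond, with the methyl group still on N11. New at the end are the ring of three atoms and the open chain on N5. One molecule goes in and one molecule comes out, made of the same atoms.

What becomes of the anhydride? The whole reaction is `O=[C:4]1[O:3][C:1](=O)C[CH2:10]1>>O=[C:1]1C[CH2:10]1.O=[C:4]=[O:3]`. C10-C1 forms, while C10-C4 breaks and C1-O3 breaks. C4-O3 rises to a double bond. C10, C1 and the unlabelled methylene carbon end as a ring of three carbons with the carbonyl oxygen on C1, which is cyclopropanone. C4 goes off with O3 and with its own carbonyl oxygen, two double bonds on one carbon, which is carbon dioxide.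

Where are the two alike, read off the drawings? In both, a ring of five atoms is given up and a ring of three atoms is there at the end. In the first reaction the reacting atoms C7, N5, C8 and N11 form a ring of four atoms at the transition state. In the second reaction C1, O3, C4 and C10 do so too. Where are they unlike? The bonds that change in the first reaction all run between carbon and nitrogen, those in the second between carbon and carbon or carbon and oxygen. The first reaction has one bond that forms and one that breaks; the second has one that forms and two that break. The groups on the rings differ as well: methylene, amino and methyl groups in one, two carbonyl groups in the other.

On the count of molecules and on hydrogen, the second reaction's one reactant molecule ends as two molecules, the first reaction's stays one; in neither is a hydrogen among the atoms whose bonds form or break.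

How high is each barrier, one kind of energy after the other? Each barrier is counted from the minimum at the reactant end of the path; all stand at ωB97M-V/def2-TZVP on geometries from B3LYP-D3(BJ)/def2-SVP in the gas phase. Zero-point and thermal terms come from the frequencies at B3LYP-D3(BJ)/def2-SVP, at 298.15 K. The barrier of the first reaction, kind by kind, in kcal/mol: 81.5 (electronic energy), 78.1 (with zero-point energy), 78.5 (enthalpy), 77.5 (free energy, harmonic, 1 atm), 77.6 (free energy, low modes after Grimme, 1 M). From electronic energy to free energy, the second reaction's barrier in kcal/mol reads 81.4, 77.6 (zero-point energy added), 78.2 (enthalpy), 76.9 (free energy, harmonic, 1 atm), 76.7 (free energy, low modes after Grimme, 1 M).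

What does the zero-point energy do to each barrier? In the calculation, adding zero-point energy moves the first reaction's barrier by -3.4 kcal/mol and the second's by -3.8 kcal/mol: about the same step in both. Next comes the step to free energy: going from enthalpy to free energy (harmonic, 1 atm) moves the first reaction's barrier by -1.0 kcal/mol and the second's by -1.3 kcal/mol: about the same step in both. Moving the standard state from 1 atm to 1 M leaves both free-energy barriers as they are: in each reaction one species goes in and one saddle point comes out.

How do the two zero-point steps stand among other computed reactions of each kind? Among the 5,426 computed reactions in which one molecule stays one the zero-point step has a median of -2.2 kcal/mol and its first and last tenth at -3.9 kcal/mol and -0.9 kcal/mol: the first reaction's, -3.4 kcal/mol, lies between these two tenths. -3.8 kcal/mol is the second reaction's zero-point step; the 1,593 computed reactions in which one molecule ends as more have a median of -4.2 kcal/mol, with the first tenth at -6.1 kcal/mol and the last at -2.3 kcal/mol: it lies between the two tenths.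

How does the gap between the two barriers read at the two ends of the series? Counted as the first reaction's barrier less the second's, the gap is +0.1 kcal/mol in electronic energy and +0.9 kcal/mol in free energy (low modes after Grimme, 1 M): it has moved by less than 1.0 kcal/mol. And among pairs of this kind? Here this pair's two zero-point steps are about the same; in 66 of 100 pairs of this kind the zero-point step is the lower for the reaction whose molecule ends as more.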